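Look at which groups sit on the reacting atoms in this step: `C[C:3](C)=[O+:1][O-:4].Fc1ccccc1C[NH2:5]>>C[C:3](C)([O:1][OH:4])[NH:5]Cc1ccccc1F`. As drawn, from left to right, this step is an addition of an N-H bond across a carbonyl oxide. What do you have on the left? The carbonyl oxide `C[C:3](C)=[O+:1][O-:4]` has two methyl groups on C3, and C3 is double-bonded to O1, which carries a formal positive charge. O1 is joined to O4, which carries a formal negative charge. Its partner is the amine `[NH2:5]Cc1ccccc1F`. There N5 bears two hydrogens, one of them H5, and a methylene group. That methylene group stands on a benzene ring, with a fluorine on the neighbouring ring carbon. And on the right? The product `C[C:3](C)([NH:5]Cc1ccccc1F)[O:1][OH:4]` has no formal charges. Its C3 carries two methyl groups, O1 and N5, and its N5 bears one hydrogen, the methylene group and C3. Which bonds are new? C3-N5 forms, joining the two molecules, and O4-H5 forms, which gives a hydroperoxide group on C3. Which bonds are gone? N5-H5 breaks, as H5 passes from N5 to O4. You can also see that C3-O1 drops to a single bond. One set of geometries, optimised at B3LYP-D3(BJ)/def2-SVP, serves both levels; reaction energies are differences between the separate, relaxed molecules of the two sides; electronic energies in the gas phase are used throughout. The reaction energy of this step is -45.1 kcal/mol at M06-2X/def2-TZVP, -44.3 kcal/mol at ωB97M-V/def2-TZVP: a shift of +0.8 kcal/mol. For this class (41 counted steps), the median shift is +0.9 kcal/mol, with eight of ten between +0.4 kcal/mol and +1.6 kcal/mol; this step, not one of those counted, lies inside that span. With a further step of this class in hand, its reaction energy at M06-2X/def2-TZVP plus 0.9 kcal/mol stands for the one at ωB97M-V/def2-TZVP, allowing 0.7 kcal/mol (how far that span reaches from its median); the margin is on the shift between the two levels alone, not on how accurate either level is; in this class the margin exceeds half of the median shift (0.7 kcal/mol against 0.9 kcal/mol): eight of ten counted steps shift the same way, by anything from +0.4 kcal/mol to +1.6 kcal/mol, so the rule gives the direction rather than the size. This step by the rule: -45.1 kcal/mol plus 0.9 kcal/mol comes to -44.2 kcal/mol; at ωB97M-V/def2-TZVP the calculation gives -44.3 kcal/mol; the difference, 0.1 kcal/mol, is inside the margin; if the 0.9 kcal/mol is left out, the gap comes to 0.8 kcal/mol.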